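For the step `Fc1ccc([N:8]=[N+:5]=[N-:7])cc1.C[CH:3]=[CH2:4]>>C[C@H:3]1[N:8](c2ccc(F)cc2)[N:5]=[N:7][CH2:4]1`, what barrier does each of three levels of theory give for the same saddle point, and how far apart do those barriers lie?

The ring of atoms in which the bonds change has five members at the saddle point: the three nitrogens of the azide unit, N8, N5 and N7, and the two alkene carbons, C3 and C4. N8 carries the fluorophenyl ring, C3 carries the methyl group, and C4 is the methylene end. Two bonds form, N8-C3 and N7-C4. C3-C4 drops to a single bond, and N8-N5 drops to a single bond. As drawn, from left to right, this step is a 1,3-dipolar cycloaddition of an azide to an alkene.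

The saddle point and the minima on both sides were optimised at B3LYP-D3(BJ)/def2-SVP in the gas phase. PBE0-D3(BJ)/def2-SVP and ωB97X-D/6-311+G(d,p) enter as single points on those geometries. What barrier does each of these levels give for this saddle point? What reaction energy goes with each? And how far does each single-point barrier stand from the value at the geometry's own level?

Unless something else is named, barriers are counted from the separated molecules and given in electronic energy, in the gas phase, at B3LYP-D3(BJ)/def2-SVP. The reference value in the calculation is a 12.7 kcal/mol barrier in electronic energy above the separated molecules at B3LYP-D3(BJ)/def2-SVP in the gas phase. The first single point yields a 12.7 kcal/mol barrier in electronic energy above the separated molecules at PBE0-D3(BJ)/def2-SVP//B3LYP-D3(BJ)/def2-SVP in the gas phase. The second single point yields a 17.7 kcal/mol barrier in electronic energy above the separated molecules at ωB97X-D/6-311+G(d,p)//B3LYP-D3(BJ)/def2-SVP in the gas phase.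

Now the reaction energies, on the way from `[N-]=[N+]=Nc1ccc(F)cc1` and `C=CC` to `C[C@@H]1CN=NN1c1ccc(F)cc1`. The optimised minima themselves come with a reaction energy of -28.3 kcal/mol in electronic energy between the separate, relaxed molecules of the two sides at B3LYP-D3(BJ)/def2-SVP in the gas phase. The first single point yields a reaction energy of -36.1 kcal/mol in electronic energy between the separate, relaxed molecules of the two sides at PBE0-D3(BJ)/def2-SVP//B3LYP-D3(BJ)/def2-SVP in the gas phase. The second one yields a reaction energy of -32.2 kcal/mol in electronic energy between the separate, relaxed molecules of the two sides at ωB97X-D/6-311+G(d,p)//B3LYP-D3(BJ)/def2-SVP in the gas phase.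

What remains is the shift of each single-point barrier against the reference, taken in the same order of levels. From B3LYP-D3(BJ)/def2-SVP to PBE0-D3(BJ)/def2-SVP//B3LYP-D3(BJ)/def2-SVP the barrier, counted from the separated molecules, moves by 0.0 kcal/mol: the two values count as about the same; both barriers are in electronic energy in the gas phase. With B3LYP-D3(BJ)/def2-SVP as the reference, ωB97X-D/6-311+G(d,p)//B3LYP-D3(BJ)/def2-SVP gives a barrier, counted from the separated molecules, that is 5.0 kcal/mol higher, in electronic energy in the gas phase.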